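The azide `CS(=O)(=O)[N:3]=[N+:7]=[N-:5]` carries a methanesulfonyl group on N3, with N7 in the middle of the nitrogen chain and N5 bare at its end. The alkyne `c1cc([C:6]#[CH:1])ccn1` has a pyridine ring on C6 and a hydrogen on C1. So each partner has one end that bears a group and one end that does not.

Which atoms can join? The two ends of the azide can meet the two alkyne carbons in two ways. On the substituted carbon at substituted nitrogen path, `CS(=O)(=O)[N:3]=[N+:7]=[N-:5].c1cc([C:6]#[CH:1])ccn1>>CS(=O)(=O)[n:3]1[n:7][n:5][cH:1][c:6]1-c1ccncc1`, N3-C6 and N5-C1 form, giving `CS(=O)(=O)[n:3]1[n:7][n:5][cH:1][c:6]1-c1ccncc1`, where the pyridine ring stands on the carbon next to N3. On the substituted carbon at terminal nitrogen path, `CS(=O)(=O)[N:3]=[N+:7]=[N-:5].c1cc([C:6]#[CH:1])ccn1>>CS(=O)(=O)[n:3]1[n:7][n:5][c:6](-c2ccncc2)[cH:1]1`, N3-C1 and N5-C6 form, giving `CS(=O)(=O)[n:3]1[cH:1][c:6](-c2ccncc2)[n:5][n:7]1`, where C1 and its hydrogen stand next to N3 and the pyridine ring sits on C6 beside N5. Each product holds a five-membered ring of three nitrogens and two carbons.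

Which path should have the lower barrier? The forecaster reasoned that the path forming N3-C6 would bring the pyridine ring up to the nitrogen bearing the methanesulfonyl group. It reasoned that the two groups would end up adjacent and that this would burden the transition state. It mistakenly thought that the sulfonyl group would make N3 electrophilic and ready to accept density from the exposed carbon C1; the electrophilic end of an azide is the terminal nitrogen, here N5. On that premise, it thought that the formally negative end N5 would pair better with C6, which it took for the more electron-poor carbon, though the pyridine ring probably makes C1 the more electrophilic one. The forecaster expected that the path forming N3-C1 and N5-C6 would have the lower barrier.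

Unless something else is named, an energy here is an electronic energy at ωB97M-V/def2-TZVP on geometries from B3LYP-D3(BJ)/def2-SVP in the gas phase and a barrier is counted from the separated molecules. On the barriers of the two paths, the blind forecast that the substituted carbon at terminal nitrogen path would have the lower barrier does not hold: the barrier in electronic energy above the separated molecules at ωB97M-V/def2-TZVP//B3LYP-D3(BJ)/def2-SVP in the gas phase on the substituted carbon at terminal nitrogen path, 20.4 kcal/mol, and that on the substituted carbon at substituted nitrogen path, 20.3 kcal/mol, are about the same. As a gap, the barrier in electronic energy above the separated molecules at ωB97M-V/def2-TZVP//B3LYP-D3(BJ)/def2-SVP in the gas phase of the substituted carbon at substituted nitrogen path and that of the substituted carbon at terminal nitrogen path lie 0.1 kcal/mol apart, which counts as about the same. The substituted carbon at substituted nitrogen path and the substituted carbon at terminal nitrogen path lie too close to name a winner.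

What do the transition states themselves look like? Bond orders are Wiberg bond orders in the IAO basis and charges are IAO charges, at B3LYP-D3(BJ)/def2-SVP. The transition state is early in both paths, and the two paths are about the same in the mean share of their change in bond order that the two forming bonds have made and the charge on N5, all at the transition state.

How evenly are the two forming bonds shared out on each path? The synchronicity at the transition state of the substituted carbon at terminal nitrogen path, 0.94, is larger than that at the transition state of the substituted carbon at substituted nitrogen path, 0.80. Bond by bond, N3-C1 and N5-C6 are about equally far along at the transition state of the substituted carbon at terminal nitrogen path.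

Next, the charges on N3 and on the two alkyne carbons. One path shows a charge of -0.47 e on N3 at the transition state of the substituted carbon at substituted nitrogen path, a charge of 0.01 e on C6 and a charge of -0.19 e on C1. The other shows a charge of -0.45 e on N3 at the transition state of the substituted carbon at terminal nitrogen path, a charge of -0.05 e on C6 and a charge of -0.16 e on C1.

What lies beyond the transition states? The two ring products stand at the end of the paths. The reaction energy in electronic energy between the separate, relaxed molecules of the two sides at ωB97M-V/def2-TZVP//B3LYP-D3(BJ)/def2-SVP in the gas phase on the substituted carbon at substituted nitrogen path, -63.2 kcal/mol, is higher than that on the substituted carbon at terminal nitrogen path, -67.1 kcal/mol.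

One further comparison of barriers remains. The barrier in electronic energy above the separated molecules at B3LYP-D3(BJ)/def2-SVP in the gas phase on the substituted carbon at substituted nitrogen path, 12.7 kcal/mol, is lower than that on the substituted carbon at terminal nitrogen path, 14.6 kcal/mol.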